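`[N-:10]=[N+:4]=[O:8].C=CCN1C(=O)[CH:1]=[CH:6]C1=O`
`[N-:10]=[N+:4]=[O:8].O=C1C=CC(=O)N1C[CH:7]=[CH2:2]`

Let me lay this out. Every path starts from the same two molecules, `[N-]=[N+]=O` and `C=CCN1C(=O)C=CC1=O`. I label the small one: `[N-:10]=[N+:4]=[O:8]`. Its end atoms are O8 and N10, and N4 stands between them. On every path both ends attach to the two carbons of one carbon-carbon double bond. Two bonds form each time. O8-N4 drops to a single bond each time. At each transition state the reacting atoms form a ring of five atoms.

Now the fork. The partner holds two carbon-carbon double bonds. One lies in its five-membered ring, between C1 and C6: `C=CCN1C(=O)[CH:1]=[CH:6]C1=O`. The other lies in the chain on the ring nitrogen, between C7 and C2: `O=C1C=CC(=O)N1C[CH:7]=[CH2:2]`. C2 is the methylene end of that chain.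

The chain can be taken in two orientations. On path 2, O8-C7 and N10-C2 form: `[N-:10]=[N+:4]=[O:8].O=C1C=CC(=O)N1C[CH:7]=[CH2:2]>>O=C1C=CC(=O)N1C[C@H:7]1[O:8][N:4]=[N:10][CH2:2]1`. On path 1 the ends swap, and O8-C2 and N10-C7 form: `[N-:10]=[N+:4]=[O:8].O=C1C=CC(=O)N1C[CH:7]=[CH2:2]>>O=C1C=CC(=O)N1C[C@@H:7]1[N:10]=[N:4][O:8][CH2:2]1`. On both of these the ring keeps its double bond, and C7-C2 drops to a single bond. Path 3 goes to the ring instead. There O8-C1 and N10-C6 form: `[N-:10]=[N+:4]=[O:8].C=CCN1C(=O)[CH:1]=[CH:6]C1=O>>C=CCN1C(=O)[C@H:1]2[O:8][N:4]=[N:10][C@H:6]2C1=O`. C1-C6 drops to a single bond, the chain keeps its double bond, and the new ring shares C1-C6 with the old one.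

I have three questions. How far has each new bond come at its transition state? How high is each barrier? Which orientation on the chain comes out ahead?

I start with path 2. Its optimised saddle point has lengths of 2.09 Å for O8-C7 and 1.99 Å for N10-C2 at the transition state of path 2. Distances alone leave the progress open, and I want bond orders. The bond orders are of Wiberg's kind, in the IAO basis, at B3LYP-D3(BJ)/def2-SVP. I check both new bonds. O8-C7 has made 35% of its change in bond order at the transition state of path 2, and N10-C2 has made 46% of its change in bond order.

Path 1 is next, with the same check. Its saddle point has lengths of 2.04 Å for O8-C2 and 2.01 Å for N10-C7 at the transition state of path 1. O8-C2 has made 40% of its change in bond order, and N10-C7 has made 46% of its change in bond order.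

Now path 3, on the ring. Here the saddle point has lengths of 2.03 Å for O8-C1 and 1.98 Å for N10-C6 at the transition state of path 3. O8-C1 has made 39% of its change in bond order, and N10-C6 has made 47% of its change in bond order.

I turn to the heights. All three paths share one zero, the two separated molecules. Barriers are counted from the separated molecules; unless something else is named they are given in electronic energy, in the gas phase, at ωB97M-V/def2-TZVP//B3LYP-D3(BJ)/def2-SVP. I set the three side by side. In rising order of the barrier in electronic energy above the separated molecules at ωB97M-V/def2-TZVP//B3LYP-D3(BJ)/def2-SVP in the gas phase: path 2, 27.3 kcal/mol; path 1, 28.9 kcal/mol, and path 3, 29.3 kcal/mol, about the same.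

Now the verdict on the two orientations. The barrier in electronic energy above the separated molecules at ωB97M-V/def2-TZVP//B3LYP-D3(BJ)/def2-SVP in the gas phase of path 1 lies 1.6 kcal/mol above that of path 2. Path 2 is favoured over path 1, of the paths computed.

I put the ring path beside path 2. The barrier in electronic energy above the separated molecules at ωB97M-V/def2-TZVP//B3LYP-D3(BJ)/def2-SVP in the gas phase of path 2 lies 2.0 kcal/mol below that of path 3. The three paths span a range of 2.0 kcal/mol between the lowest and the highest value of the barrier in electronic energy above the separated molecules at ωB97M-V/def2-TZVP//B3LYP-D3(BJ)/def2-SVP in the gas phase in the series.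

Where do these saddle points sit along their paths? The transition state is central in all three paths.

What about the products? In rising order of the reaction energy in electronic energy between the separate, relaxed molecules of the two sides at ωB97M-V/def2-TZVP//B3LYP-D3(BJ)/def2-SVP in the gas phase: path 2, -13.9 kcal/mol; path 1, -12.5 kcal/mol; path 3, -7.9 kcal/mol.

One further set of barriers remains, from the method behind the geometries. Path 2 has a barrier on path 2 of 21.7 kcal/mol in electronic energy above the separated molecules at B3LYP-D3(BJ)/def2-SVP in the gas phase. Path 1 has a barrier on path 1 of 23.5 kcal/mol in electronic energy above the separated molecules at B3LYP-D3(BJ)/def2-SVP in the gas phase. Path 3 has a barrier on path 3 of 24.4 kcal/mol in electronic energy above the separated molecules at B3LYP-D3(BJ)/def2-SVP in the gas phase.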